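The bonds to be made in `Fc1ccc([C:5]#[N+:9][O-:7])cc1.C[C:8]#[C:6]C=O>>C[c:8]1[c:5](-c2ccc(F)cc2)[n:9][o:7][c:6]1C=O` are C5-C8 and O7-C6, and the bonds to be given up in part are C5-N9 and C8-C6, each drawn triple on the left and double in a Kekulé drawing of the product. As drawn, from left to right, this step is a 1,3-dipolar cycloaddition of a nitrile oxide to an alkyne. One molecule, `[O-:7][N+:9]#[C:5]c1ccc(F)cc1`, is the nitrile oxide. Its three reacting atoms run in a chain C5, N9, O7: C5 is triply bonded to N9, N9 carries the formal positive charge, and O7, bonded to N9 alone, carries the formal negative charge. C5 has one further substituent, a benzene ring attached directly, and that ring bears a fluorine atom at the position opposite C5. The other molecule, `C[C:8]#[C:6]C=O`, is an alkyne with no formal charges, and its two reacting atoms are the triply bonded C8 and C6. C8 bears a methyl group; C6 bears a formyl group, attached through the aldehyde carbon. The drawing pairs the ends in one specific way: the methyl-bearing C8 is joined to C5, and the formyl-bearing C6 is joined to O7. The two molecules combine with every atom kept, and the drawn reaction has no by-product. The product, `C[c:8]1[c:5](-c2ccc(F)cc2)[n:9][o:7][c:6]1C=O`, holds a new five-membered ring of C5, N9, O7, C6 and C8, an isoxazole, in which N9 stays bonded to O7 and neither formal charge remains. In it C5 keeps the fluorophenyl ring, C8 the methyl group and C6 the formyl group. Counted from the separated molecules; in this class two molecules meet at the saddle point; all at B3LYP-D3(BJ)/def2-SVP in the gas phase, the geometries and harmonic frequencies too. Added here is the change in zero-point energy, the energy that a molecule's vibrations keep even at absolute zero. This reaction's barrier: 10.8 kcal/mol in electronic energy, 11.7 kcal/mol with zero-point energy; the correction is +0.9 kcal/mol. 118 reactions counted for the class: a median correction of +0.6 kcal/mol, four in five between +0.3 kcal/mol and +1.0 kcal/mol. A margin of 0.4 kcal/mol around the electronic barrier plus 0.6 kcal/mol took in at least four in five of these reactions: keep it for a further reaction. Here: 11.4 kcal/mol by the sum, 11.7 kcal/mol by the calculation: 0.3 kcal/mol apart, inside the margin.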